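`COc1ccccc1-[n:5]1[n:8][c:6](C)[o:4][c:3]1=O`

Notes to self on this one. N5 carries a benzene ring, and that ring has a methoxy group on the carbon next to the one bonded to N5. C6 bears a methyl group and is bonded to O4 and N8. C3 is the carbonyl carbon, bonded to N5 and O4. The starting molecule holds a five-membered ring.

The step as drawn is `COc1ccccc1-[n:5]1[n:8][c:6](C)[o:4][c:3]1=O>>COc1ccccc1[N-:5][N+:8]#[C:6]C.O=[C:3]=[O:4]`. Reading across, C6-O4 and N5-C3 break. C3-O4 rises to a double bond in the carbon dioxide, and C6-N8 rises to a triple bond in the other fragment. On the right, N5 carries a formal negative charge and N8 a formal positive charge. The step drawn here, read from left to right, is a loss of carbon dioxide from a 1,3,4-oxadiazol-2(3H)-one to a nitrile imine.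

The forecaster reasoned that carbon dioxide was an exceptionally stable fragment to lose. It reasoned that the dipole left behind was a high-energy species. The forecaster judged that the aryl ring on N5 helped the dipole more than the methyl group on C6. The forecaster expected the barrier to come from two sigma bonds breaking at once with the dipole only partly formed. The forecaster reasoned that the stability of carbon dioxide would not pay in full for creating the dipole, so the reaction energy should be clearly uphill.

Now the calculation. What follows is electronic energy at ωB97M-V/def2-TZVP on geometries from B3LYP-D3(BJ)/def2-SVP in the gas phase wherever nothing else is named, with each barrier counted from the reactant at its lowest located minimum. The saddle point stands at a barrier of 58.0 kcal/mol in electronic energy above the reactant at its lowest located minimum at ωB97M-V/def2-TZVP//B3LYP-D3(BJ)/def2-SVP in the gas phase. The blind forecast of 45.0 kcal/mol for the barrier in electronic energy above the reactant at its lowest located minimum at ωB97M-V/def2-TZVP//B3LYP-D3(BJ)/def2-SVP in the gas phase lies 13.0 kcal/mol under the calculated value.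

Next, the kinds of energy, one at a time. Going from electronic energy to electronic energy with zero-point energy at B3LYP-D3(BJ)/def2-SVP in the gas phase lowers the barrier, counted from the reactant at its lowest located minimum, by 3.4 kcal/mol.

The enthalpy of activation is the difference in enthalpy between the saddle point and the reactant, the heat taken up at constant pressure on reaching the saddle point. The calculation has a barrier of 55.4 kcal/mol in enthalpy above the reactant at its lowest located minimum at ωB97M-V/def2-TZVP//B3LYP-D3(BJ)/def2-SVP in the gas phase.

Free energy is next, and the harmonic treatment gives a barrier of 53.4 kcal/mol in free energy (harmonic, 1 atm) above the reactant at its lowest located minimum at ωB97M-V/def2-TZVP//B3LYP-D3(BJ)/def2-SVP in the gas phase. For the low modes, going from electronic energy to free energy (low modes after Grimme, 1 atm) at B3LYP-D3(BJ)/def2-SVP in the gas phase lowers the barrier, counted from the reactant at its lowest located minimum, by 4.3 kcal/mol.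

Now the same geometries with other functionals and basis sets: with the saddle point and the minima on both sides kept as optimised at B3LYP-D3(BJ)/def2-SVP, the barrier in electronic energy above the reactant at its lowest located minimum in the gas phase comes to 52.2 kcal/mol at B3LYP-D3(BJ)/def2-SVP, 56.0 kcal/mol at M06-2X/6-311+G(d,p), 56.8 kcal/mol at M06-2X/def2-TZVP, 55.9 kcal/mol at ωB97X-D/6-311+G(d,p) and 58.0 kcal/mol at ωB97M-V/def2-TZVP.

Continuum solvent comes last. Going from the gas phase to the SMD (solvation model based on density) continuum model of acetonitrile at B3LYP-D3(BJ)/def2-SVP, in electronic energy, lowers the barrier, counted from the reactant at its lowest located minimum, by 3.7 kcal/mol.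

Where does the step lead? The path ends with a reaction energy of 44.4 kcal/mol in electronic energy between the minima at the two ends of the path at ωB97M-V/def2-TZVP//B3LYP-D3(BJ)/def2-SVP in the gas phase. The products come to a reaction energy of 49.8 kcal/mol in electronic energy between the separate, relaxed molecules of the two sides at ωB97M-V/def2-TZVP//B3LYP-D3(BJ)/def2-SVP in the gas phase. The blind forecast of 22.0 kcal/mol for the reaction energy in electronic energy between the separate, relaxed molecules of the two sides at ωB97M-V/def2-TZVP//B3LYP-D3(BJ)/def2-SVP in the gas phase lies 27.8 kcal/mol under the calculated value.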